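The forecaster could see the structures, the bonds that change, the level and the medium, and it saw no number of the calculation.

The step as drawn is `CC(=O)C[S:1]C.Fc1ccc([CH2:3][Cl:7])cc1>>CC(=O)C[S@@+:1](C)[CH2:3]c1ccc(F)cc1.[Cl-:7]`. As drawn, from left to right, this step is a bimolecular alkylation of a sulfide by an alkyl halide to a sulfonium salt. Partner A is `C[S:1]CC(C)=O`, which bears S1, and partner B is `Fc1ccc([CH2:3][Cl:7])cc1`, which bears C3 and Cl7.

S1 carries a methyl group and a methylene group joined to a ketone carbonyl. C3 is a methylene carbon set between Cl7 and a benzene ring with fluorine para to it. The S1-C3 bond forms and the C3-Cl7 bond breaks, and a neutral pair of molecules gives a sulfonium cation and a chloride anion.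

How high should the barrier be? The forecaster reasoned that charge would be created in this step. It expected the polar medium to stabilise the transition state relative to the neutral complex. It thought that sulfur would be only a moderately strong nucleophile and that chloride would be a poorer leaving group than other halides. It reasoned that the ketone group would pull electron density from S1 and would nudge the barrier upward. The forecaster expected the ring to stabilise the partial positive charge at C3. It thought the para fluorine would slightly offset that help. The forecaster judged that these effects would fix its figure for the barrier.

And the transition state? The forecaster expected S1-C3 to stand beyond its final value there. It expected C3-Cl7 to be stretched. The forecaster reasoned that charge separation would be built only partially at that point. It concluded that the transition state should be central.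

How high does the calculation put the barrier? The level is M06-2X/def2-TZVP//B3LYP-D3(BJ)/ma-def2-SVP (with p functions on hydrogen) in a conductor-like polarizable continuum model of acetonitrile and the energies are given in electronic energy, unless something else is named; a barrier is counted from the complex of the two partners; the geometries were optimised in that medium too. The calculation gives a 6.2 kcal/mol barrier in electronic energy above the separated molecules at B3LYP-D3(BJ)/ma-def2-SVP (with p functions on hydrogen) in a conductor-like polarizable continuum model of acetonitrile. The account here rests on a 23.5 kcal/mol barrier in electronic energy above the complex of the two partners at M06-2X/def2-TZVP//B3LYP-D3(BJ)/ma-def2-SVP (with p functions on hydrogen) in a conductor-like polarizable continuum model of acetonitrile. The blind forecast of 22.0 kcal/mol for the barrier in electronic energy above the complex of the two partners at M06-2X/def2-TZVP//B3LYP-D3(BJ)/ma-def2-SVP (with p functions on hydrogen) in a conductor-like polarizable continuum model of acetonitrile was 1.5 kcal/mol too low, which counts as a hit.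

What does the whole step cost? The calculation has a reaction energy of 0.6 kcal/mol in electronic energy between the minima at the two ends of the path at M06-2X/def2-TZVP//B3LYP-D3(BJ)/ma-def2-SVP (with p functions on hydrogen) in a conductor-like polarizable continuum model of acetonitrile.

Where does the energy of the climb go? The electronic distortion energy of partner B at B3LYP-D3(BJ)/ma-def2-SVP (with p functions on hydrogen) in a conductor-like polarizable continuum model of acetonitrile, 18.1 kcal/mol, is larger than that of partner A, 0.2 kcal/mol. Against this cost stands an electronic interaction energy of -12.0 kcal/mol between the two distorted partners at the transition state at B3LYP-D3(BJ)/ma-def2-SVP (with p functions on hydrogen) in a conductor-like polarizable continuum model of acetonitrile.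

Which pair of frontier orbitals lies closer? The gap from the HOMO of partner A to the LUMO of partner B at B3LYP-D3(BJ)/ma-def2-SVP (with p functions on hydrogen), 5.2 eV, is smaller than the gap from the HOMO of partner B to the LUMO of partner A at B3LYP-D3(BJ)/ma-def2-SVP (with p functions on hydrogen), 5.9 eV.

What are the distances? For the new bond the calculation records S1-C3 at 1.86 Å at the product end of the path. The optimised structure then has S1-C3 at 2.60 Å at the transition state. The forecast of 2.45 Å for S1-C3 was 0.15 Å too short, which counts as a hit. For the other bond it records C3-Cl7 at 1.86 Å at the reactant end of the path. In the optimised geometry stands C3-Cl7 at 2.58 Å at the transition state. The forecast of 2.30 Å for C3-Cl7 was 0.28 Å too short. At C3 the same geometry has an angle S1-C3-Cl7 of 160° at the transition state.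

Where does the charge go? The bond orders are of Wiberg's kind, in the IAO basis and the charges are IAO charges, at B3LYP-D3(BJ)/ma-def2-SVP (with p functions on hydrogen). S1 carries 0.08 e on S1 at the reactant end of the path, then 0.28 e on S1 at the transition state. Cl7 carries -0.19 e on Cl7 at the reactant end of the path, then -0.75 e on Cl7 at the transition state. Partner A has given up 0.28 e of charge at the transition state, and partner B has taken up 0.28 e of charge at the transition state.

How far have the bonds come? The structure at the top of the climb shows an S1-C3 bond order of 0.31 at the transition state and a C3-Cl7 bond order of 0.29. S1-C3 stands at 33% of its change in bond order, and C3-Cl7 stands at 70% of its change in bond order. At the transition state, S1-C3 is less advanced than C3-Cl7, with a synchronicity of 0.64 at the transition state. Along the path the bonds change in one stage, and along the path C3-Cl7 changes before S1-C3. The two forming and breaking bonds have made 52% of their change in bond order on average at the transition state. The blind forecast that the transition state would be central holds: the transition state is central.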